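On seeing the two structures, the forecaster thought of a cycloaddition in which a three-atom unit adds across a carbon-carbon double bond and closes a ring in one pass. The drawn reaction is `N#C[C:7]#[N+:2][O-:6].CO/[CH:8]=[CH:9]/[N+](=O)[O-]>>CO[C@H:8]1[O:6][N:2]=[C:7](C#N)[C@@H:9]1[N+](=O)[O-]`, and partner A is `N#C[C:7]#[N+:2][O-:6]`, which bears N2, O6 and C7, and partner B is `CO/[CH:8]=[CH:9]/[N+](=O)[O-]`, which bears C8 and C9. In the drawing C7 carries a cyano group, C8 carries the methoxy group and C9 carries the nitro group. C7-C9 forms and O6-C8 forms, and the product holds a ring of five atoms made up of O6, N2, C7, C9 and C8.

The forecaster reasoned that the methoxy group would push electron density toward C9 and would leave C8 depleted. It reasoned that the cyano group would make C7 the electrophilic end of its molecule, with O6 expected to be the nucleophilic end. The forecaster concluded that the carbon-carbon contact should be the tighter of the two new contacts at the saddle point, and that the oxygen should still stand at a greater distance from its carbon. The forecaster judged the two molecules to be well paired in polarity. A low barrier for a cycloaddition was therefore expected, and the saddle point was expected to come early on the way to the ring.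

The geometry of the saddle point comes before any energy. There the reacting atoms form a ring of five atoms, and the optimised structure has a C7-C9 distance of 2.20 Å at the transition state. For this carbon-carbon contact, the forecast of 2.10 Å for C7-C9 is 0.10 Å shorter than the calculated value and counts as a hit. The other new contact appears in the same structure with an O6-C8 distance of 2.41 Å. The forecast of 2.55 Å for O6-C8 is 0.14 Å longer than the calculated value and counts as a hit. For scale, the closed ring shows a C7-C9 distance of 1.51 Å at the product end of the path and an O6-C8 distance of 1.46 Å.

Distances alone leave open how much bonding has developed, and a second measure is needed; the bond orders are of Wiberg's kind, in the IAO basis and the charges are IAO charges, at B3LYP-D3(BJ)/def2-SVP. By that measure, C7-C9 stands at 29% of its change in bond order at the transition state, while O6-C8 stands at 19% of its change in bond order. Over the pair, the two forming bonds have made 24% of their change in bond order on average. The same measure can be applied to the multiple bonds of the drawing. The saddle point has C7-N2 with a bond order of 2.00 and C9-C8 with a bond order of 1.45. On the position of the saddle point along the path, the blind forecast that the transition state would be early holds: this is an early transition state. The computed path adds that the path has a single stage.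

What it costs to bring each molecule into the shape it has at the saddle point is a question of energy, and the conventions must be fixed for that: the level is ωB97M-V/def2-TZVP//B3LYP-D3(BJ)/def2-SVP in the gas phase and the energies are given in electronic energy, unless something else is named; a barrier is counted from the complex of the two partners. The analysis of the two fragments finds that the electronic distortion energy of partner B at B3LYP-D3(BJ)/def2-SVP in the gas phase, 6.2 kcal/mol, is smaller than that of partner A, 20.1 kcal/mol. Against these costs stands an electronic interaction energy of -16.1 kcal/mol between the two distorted partners at the transition state at B3LYP-D3(BJ)/def2-SVP in the gas phase. The frontier orbitals of the two molecules were evaluated as well, and the gap from the HOMO of partner A to the LUMO of partner B at B3LYP-D3(BJ)/def2-SVP, 6.3 eV, is larger than the gap from the HOMO of partner B to the LUMO of partner A at B3LYP-D3(BJ)/def2-SVP, 5.1 eV.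

The medium was varied by continuum models at the level of the geometry. For the polar medium, going from the gas phase to a conductor-like polarizable continuum model of acetonitrile at B3LYP-D3(BJ)/def2-SVP, in electronic energy, raises the barrier, counted from the separated molecules, by 1.3 kcal/mol. For the other medium, going from the gas phase to a conductor-like polarizable continuum model of toluene at B3LYP-D3(BJ)/def2-SVP, in electronic energy, moves the barrier, counted from the separated molecules, by 0.8 kcal/mol, which counts as about the same.

The thermochemistry of the ring closure is given by a -43.9 kcal/mol reaction energy in electronic energy between the minima at the two ends of the path at ωB97M-V/def2-TZVP//B3LYP-D3(BJ)/def2-SVP in the gas phase. What remains is the height of the barrier itself and its dependence on the functional. One of the alternative single-point treatments yields a barrier in electronic energy above the complex of the two partners at M06-2X/6-311+G(d,p)//B3LYP-D3(BJ)/def2-SVP in the gas phase that comes to 18.0 kcal/mol. Another yields a barrier in electronic energy above the complex of the two partners at PBE0-D3(BJ)/def2-TZVP//B3LYP-D3(BJ)/def2-SVP in the gas phase that comes to 15.1 kcal/mol. The reference treatment of this discussion arrives at a barrier in electronic energy above the complex of the two partners at ωB97M-V/def2-TZVP//B3LYP-D3(BJ)/def2-SVP in the gas phase that comes to 16.9 kcal/mol. Set against that figure, the blind forecast of 9.5 kcal/mol for the barrier in electronic energy above the complex of the two partners at ωB97M-V/def2-TZVP//B3LYP-D3(BJ)/def2-SVP in the gas phase lies 7.4 kcal/mol under the calculated value.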